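The bonds to be made and broken between the labelled atoms stand in the reaction `[H]/N=[CH:7]\[C@@H:2](O)[C:3](=[O:5])[NH2:8]>>O[CH:2]=[C:3]=[O:5].[H]/N=[CH:7]\[NH2:8]`. The steps of one class all share one pattern of changing bonds between the same elements; in this step a carbon-nitrogen bond forms, a carbon-carbon bond breaks, a carbon-nitrogen bond breaks and a carbon-carbon single bond becomes a double bond; the members are steps that start from one molecule, taken from two public data sets and computed anew. For the class it counts which bonds change and which of them share an atom, nothing else in the molecule; no member has more than 10 non-hydrogen atoms. The reactant is a chain of three carbon atoms with a primary amide at one end and an imine at the other. C3 is the amide carbon: it carries the carbonyl oxygen O5 and the amino nitrogen N8, which bears two hydrogens, and it is bonded to C2. C2 is a stereocentre with a hydroxyl group and one hydrogen, and its fourth bond goes to C7. C7 is the imine carbon, with one hydrogen and a double bond to an unlabelled nitrogen that carries its own hydrogen. In this step of one molecule, N8-C7 forms, while C3-N8 and C2-C7 break, and C2-C3 rises to a double bond. At the saddle point C7, C2, C3 and N8 form a four-membered ring, with O5 outside it. Two molecules result. One is hydroxyketene, `[O:5]=[C:3]=[CH:2]O`, in which C3 bears C2 and O5 through double bonds and C2, a stereocentre in the reactant, now bears the hydroxyl group and a hydrogen. The other is formamidine, `[H]/N=[CH:7]\[NH2:8]`, in which C7 bears N8, the imine nitrogen and one hydrogen. Electronic energies in the gas phase, barriers from the minimum at the reactant end of the path; both levels on geometries from B3LYP-D3(BJ)/def2-SVP. The barrier of this step: 76.3 kcal/mol at B3LYP-D3(BJ)/def2-SVP; 81.5 kcal/mol at ωB97M-V/def2-TZVP; the move, +5.2 kcal/mol. Of its class 419 steps are computed alike: for them that move has a median of +3.8 kcal/mol, and eight of ten lie between +0.7 kcal/mol and +7.7 kcal/mol: this step lies inside that span. The class's median move, +3.8 kcal/mol, is smaller than the allowance, so it is the allowance that counts; for a next step computed alike expect the barrier at ωB97M-V/def2-TZVP within 3.9 kcal/mol of its barrier at B3LYP-D3(BJ)/def2-SVP plus the class's median: in the class itself that held for eight of ten or more of the steps. With nothing added this step's barriers at B3LYP-D3(BJ)/def2-SVP and at ωB97M-V/def2-TZVP lie 5.2 kcal/mol apart; once the median is added the distance is 1.4 kcal/mol (the sum: 80.1 kcal/mol): within the allowance. The 419 steps counted include this step.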